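Read off the drawing, the reacting atoms of `[CH:4]#[N+:7][NH-:3]` carry one hydrogen each, at C4 and at N3, while those of `C/[CH:1]=[CH:5]/CO` carry a hydrogen and a methyl group at C1 and a hydrogen and a hydroxymethyl group at C5; the product side is `C[C@H:1]1[CH:4]=[N:7][NH:3][C@@H:5]1CO`. As drawn, from left to right, this step is a 1,3-dipolar cycloaddition of a nitrile imine to an alkene. The nitrile imine is an open chain of three atoms, C4, N7 and N3, with a triple bond from C4 to N7, a formal positive charge on N7 and a formal negative charge on N3. The alkene has its methyl and hydroxymethyl groups trans across the double bond between C1 and C5. The product is an uncharged five-membered ring of C1, C4, N7, N3 and C5, with its two nitrogens adjacent. The bonds C4-C1 and N3-C5 are new on the product side. C1-C5 drops to a single bond, and C4-N7 is drawn double in the product. C1 and C5 are stereocentres in the product, each drawn with a defined configuration. Each reaction energy is taken between the separate, relaxed molecules of the two sides; both levels are run on one set of geometries, from B3LYP-D3(BJ)/def2-SVP; the energies are electronic, in the gas phase. This step's reaction energy is -67.7 kcal/mol at M06-2X/def2-TZVP and -71.1 kcal/mol at ωB97M-V/def2-TZVP, a shift of -3.4 kcal/mol. In this class, with 323 steps counted, the median shift is -3.4 kcal/mol and eight of ten fall between -4.1 kcal/mol and -2.9 kcal/mol; among those counted, this step lies inside that span. Given a further step of the class, the estimate of the reaction energy at ωB97M-V/def2-TZVP is the value at M06-2X/def2-TZVP less 3.4 kcal/mol, usually to within 0.7 kcal/mol (how far the span above reaches from its median); what the margin covers is the shift's spread among the counted steps, not the error of either level. Worked on this step, -67.7 kcal/mol less 3.4 kcal/mol makes -71.1 kcal/mol: the value at ωB97M-V/def2-TZVP, to the tenth.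

How often such an estimate holds was counted on some computed cases of the class; for further cases it may hold less often.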